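`O=c1o[cH:6][cH:3][cH:2][c:5]1C(F)(F)F.FC(F)[C:1]#[CH:4]>>O=C1O[C@H:6]2[CH:3]=[CH:2][C@:5]1(C(F)(F)F)[CH:4]=[C:1]2C(F)F`

`O=c1o[cH:6][cH:3][cH:2][c:5]1F.FC(F)[C:1]#[CH:4]>>O=C1O[C@H:6]2[CH:3]=[CH:2][C@:5]1(F)[CH:4]=[C:1]2C(F)F`

Each of the two reactions drawn here, read from left to right, is a Diels-Alder reaction of a 2-pyrone with an alkyne.

The single change between the two reactions is the group on C5 of the pyrone ring: the trifluoromethyl member carries a trifluoromethyl group there, the fluoro member a fluorine atom. This group stands directly on a reacting atom, C5. The partner is the same alkyne in both members, with a difluoromethyl group on C1 and a hydrogen on C4. In the pyrone, C5 is bonded to the lactone carbonyl carbon and to C2, while C6 is bonded to the ring oxygen and to C3. The ring is drawn with double bonds at C5-C2 and C3-C6, joined through C2-C3. In both members two bonds form, C5-C4 and C6-C1, and no bond is drawn as breaking. C5-C2 and C3-C6 each drop to a single bond, C2-C3 rises to a double bond, and C4-C1, a triple bond in the alkyne, is drawn as a double bond in the product. Each product is a bicyclic lactone: a carbon ring made up of C5, C2, C3, C6, C1 and C4, bridged between C5 and C6 by the carbonyl carbon and the ring oxygen. In it, C5 is a quaternary carbon bearing the varied group, and C1 bears the difluoromethyl group.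

Both kinds of energy rest on the geometries computed at B3LYP-D3(BJ)/def2-SVP, and the harmonic frequencies are computed there too; for either member a barrier is the height above the separated molecules; two barriers that lie 1.0 kcal/mol or less apart count as too close to call; the level B3LYP-D3(BJ)/def2-SVP and the gas phase apply to every barrier here; 298.15 K and 1 atm, ideal gas, are the conditions of the free energies; at the saddle point the two molecules move as one: of two molecules' translation and rotation only one molecule's is left, and the free energy counts that loss where the electronic energy does not.

In electronic energy the calculation gives 14.9 kcal/mol for the trifluoromethyl member and 14.0 kcal/mol for the fluoro member: the two lie 0.9 kcal/mol apart, too close to call.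

In free energy, the trifluoromethyl member has a barrier of 28.7 kcal/mol and the fluoro member one of 27.6 kcal/mol: the two lie 1.1 kcal/mol apart, and the fluoro member has the lower barrier.

From electronic energy to free energy the trifluoromethyl member's barrier moves by +13.8 kcal/mol and the fluoro member's by +13.6 kcal/mol; the fluoro member's barrier less the trifluoromethyl member's makes a gap of -0.9 kcal/mol before the change and of -1.1 kcal/mol after, a move of 0.2 kcal/mol.

For the 533 pairs counted in this class, which 315 reactions make up, 13.3 kcal/mol is the median size of a barrier's move and 0.6 kcal/mol that of a gap's; eight of ten gaps move by 1.9 kcal/mol or less; the order that is called in electronic energy, in 344 pairs, stands in free energy in 265, is turned round in 4 and is too close to call in 75; the count takes in this pair too.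

As for a further pair of this class, the gap in free energy is usually found within 1.9 kcal/mol of the gap in electronic energy; the barriers themselves move at least twice as far: 13.3 kcal/mol in the median against 0.6 kcal/mol; these numbers are on the change of the kind of energy alone, not on how true the harmonic treatment is.

Worked on this pair: a move of 0.2 kcal/mol, within the allowance of 1.9 kcal/mol; and an order that cannot be called in electronic energy is called in free energy: the lower barrier is the fluoro member's.

How often such an estimate holds was counted on some computed cases of the class; for further cases it may hold less often.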